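The part that moves in each molecule here is a bond from a ring nitrogen to a ring carbon, with an aromatic ring at either end of it. Each shows a biaryl-type turn through the plane. Each case below starts and ends with the same drawing, and every bond stays intact along the way. The neural network potential OrbMol v2 yielded the energies and geometries.

First up, compound P: `[H]/N=C(/N)NC(=O)c1c[n:7][n:2](-[c:4]2[cH:1]ccc3[nH]c(=O)cc[c:3]32)[c:6]1[CH3:5]`. Here N2 sits in a pyrazole ring and C4 in the benzene half of a quinolinone, while the pyrazole also carries an amide that leads out to a guanidine group. Around N2-C4 of compound P, C6 bears a methyl group, N7 is bare, C3 belongs to a fused ring and C1 bears a hydrogen. In the flat form of compound P C6 lines up with C1, and N7 with C3. At the transition state the twist of one ring against the other of compound P comes to 3°; it is about 70° in the first minimum and about 65° in the second minimum. At the transition state, where C6 of compound P meets C1, H5···H1 is down to 1.95 Å.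

Next, compound Q: `CCc1ccc(-c2c(C#N)c(-c3ccccc3O)c3c(C)[n:16][n:11](-[c:9]4[c:10](C)ccc[cH:15]4)[c:12]3[n:13]2)cc1`. Here N11 belongs to a pyrazole fused to a pyridine, and C9 belongs to a benzene ring; the pyridine also holds a nitrile, a hydroxyphenyl group and an ethylphenyl group. Of the four atoms beside the axis of compound Q, C10 bears a methyl group, C15 bears a hydrogen, C12 belongs to a fused ring and N16 is bare. At the transition state C12 of compound Q faces C15 and N16 faces C10. The twist of one ring against the other of compound Q goes from about 55° in the first minimum to 1° in the transition structure and to about 55° in the second minimum. At the saddle point, where C12 of compound Q meets C15, N13···H15 is down to 2.13 Å.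

Last, compound R: `Cc1ccc2cc(Cl)[cH:17][c:18](-[n:19]3[c:21]([CH3:22])nn[c:23]3SCC(=O)Nc3ccc(S(N)(=O)=O)cc3Cl)[c:24]2n1`. Here N19 belongs to a triazole and C18 to the benzene half of a quinoline, with a chlorine on the carbon beside C17 and a methyl group on the pyridine half. The chain from C23 runs through an amide to a chlorinated benzene ring with a sulfonamide. Around N19-C18 of compound R, C24 belongs to a fused ring, C17 bears a hydrogen, C21 bears a methyl group and C23 bears a sulfur substituent. Going through the plane brings C21 of compound R past C17 and C23 past C24. The twist of one ring against the other of compound R goes from about 80° in the first minimum to 5° in the transition state and to about 70° in the second minimum. At the transition state, where C21 of compound R meets C17, H22···H17 is down to 1.88 Å.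

How do the barriers rank across the set? Gas-phase electronic energy is meant, counted from the starting form. The calculation returns a saddle point 4.6 kcal/mol above the start for compound Q and an 11.5 kcal/mol barrier for compound P. Then there is a barrier of 23.2 kcal/mol for compound R. Each barrier comes from one starting conformer only. Comparing the end forms, the end minus the start of compound P comes to 0.0 kcal/mol, and the two count as level. End minus start of compound Q comes to 0.1 kcal/mol, and the two count as level. The step of compound R ends 3.0 kcal/mol above its start. Ranked by rising barrier: compound Q, compound P, compound R.

Now look away from the axis at the drawings: the guanidine arm on compound P, the nitrile and aryl groups on compound Q, the sulfonamide arm on compound R. The molecules differ in more than the groups next to the axis. Keep that in mind when reading the order. Each molecule has one located saddle point here, and others may exist. One last note for these pages concerns where the energies come from. The potential approximates ωB97M-V in def2-TZVPD.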